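What can be read off the drawings before any energy is asked for? The diene `Cl[C:8]1=[CH:9][CH:4]=[CH:5]C1` is a five-membered ring that carries a chlorine on C8, while C9, C4 and C5 each bear a hydrogen. In the partner `O=C1[CH:6]=[CH:3]C(=O)C(Cl)=C1`, C3 and C6 are each bonded to a carbonyl carbon, and the second chlorine stands on the other double bond of that ring. The new bonds are C8-C3 and C5-C6. The product `O=C1C=C(Cl)C(=O)[C@H:3]2[C@@H:6]1[C@@H:5]1[CH:4]=[CH:9][C@@:8]2(Cl)C1` has the chlorine of C8 at a bridgehead. At the exo saddle point the reacting atoms form a ring of six.

How high would one place this step from the drawings alone? The forecaster reasoned that two carbonyl groups beside C3 and C6 should speed up the addition. It reasoned that a cyclic diene should already be quick, since its ends are kept close. The chlorine on C8 was expected to change the barrier hardly at all, and the exo shape was expected to cost something extra. For the reaction energy the forecaster argued that the trade of pi bonds for sigma bonds should release much energy, and that the lost conjugation of the quinone double bond should take some of it back.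

Which number is meant by the barrier has to be fixed before any is quoted: barriers are counted from the separated molecules; unless something else is named they are given in electronic energy, in the gas phase, at ωB97M-V/def2-TZVP//B3LYP-D3(BJ)/def2-SVP. For this saddle point the calculation finds a 12.2 kcal/mol barrier in electronic energy above the separated molecules at ωB97M-V/def2-TZVP//B3LYP-D3(BJ)/def2-SVP in the gas phase. On the height of the step, the blind forecast of 13.0 kcal/mol for the barrier in electronic energy above the separated molecules at ωB97M-V/def2-TZVP//B3LYP-D3(BJ)/def2-SVP in the gas phase lies 0.8 kcal/mol over the calculated value and counts as a hit. The adduct comes with a reaction energy in electronic energy between the separate, relaxed molecules of the two sides at ωB97M-V/def2-TZVP//B3LYP-D3(BJ)/def2-SVP in the gas phase that comes to -26.7 kcal/mol. The blind forecast of -28.0 kcal/mol for the reaction energy in electronic energy between the separate, relaxed molecules of the two sides at ωB97M-V/def2-TZVP//B3LYP-D3(BJ)/def2-SVP in the gas phase lies 1.3 kcal/mol under the calculated value and counts as a hit.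

What happens to the same saddle point when the kind of energy is changed? With the vibrational ground state counted in, the result is a 13.9 kcal/mol barrier in electronic energy with zero-point energy above the separated molecules at ωB97M-V/def2-TZVP//B3LYP-D3(BJ)/def2-SVP in the gas phase. The thermal step beyond that leads to a 13.3 kcal/mol barrier in enthalpy above the separated molecules at ωB97M-V/def2-TZVP//B3LYP-D3(BJ)/def2-SVP in the gas phase. The free energy of activation is the difference in free energy between the saddle point and the starting molecules, with thermal and entropic terms included. Here it amounts to a 27.7 kcal/mol barrier in free energy (harmonic, 1 atm) above the separated molecules at ωB97M-V/def2-TZVP//B3LYP-D3(BJ)/def2-SVP in the gas phase. How are the soft vibrations treated? The alternative treatment yields a 28.3 kcal/mol barrier in free energy (low modes after Grimme, 1 atm) above the separated molecules at ωB97M-V/def2-TZVP//B3LYP-D3(BJ)/def2-SVP in the gas phase.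

What does the choice of method do on fixed geometries? Side by side, keeping the structures of the saddle point and of the minima on both sides as B3LYP-D3(BJ)/def2-SVP gave them, the barrier in electronic energy above the separated molecules in the gas phase is 5.6 kcal/mol at B3LYP-D3(BJ)/def2-SVP, 5.6 kcal/mol at B3LYP-D3(BJ)/6-31G(d), 2.7 kcal/mol at PBE0-D3(BJ)/def2-SVP, 10.4 kcal/mol at ωB97X-D/def2-SVP and 12.2 kcal/mol at ωB97M-V/def2-TZVP. The standard state remains to be named, and with it the computed value is a 26.4 kcal/mol barrier in free energy (low modes after Grimme, 1 M) above the separated molecules at ωB97M-V/def2-TZVP//B3LYP-D3(BJ)/def2-SVP in the gas phase.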